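`Br/[CH:8]=[CH:2]/[CH:6]=[CH2:1].CO/[CH:7]=[CH:9]/C=O`

Two carbon-carbon bonds have to be made in this step: C1-C7 forms between the methylene end of the bromodiene and the methoxy-bearing carbon of the alkene, and C8-C9 forms between the bromine-bearing carbon and the carbon that carries the aldehyde group. No bond is broken outright. Within the diene `Br/[CH:8]=[CH:2]/[CH:6]=[CH2:1]`, C1-C6 drops to a single bond and C2-C8 drops to a single bond, while C6-C2 rises to a double bond. In the partner `CO/[CH:7]=[CH:9]/C=O`, C7-C9 drops to a single bond. The product `CO[C@@H:7]1[CH2:1][CH:6]=[CH:2][C@@H:8](Br)[C@H:9]1C=O` is a cyclohexene in which the methoxy group, the aldehyde group and the bromine stand on three neighbouring ring carbons, C7, C9 and C8.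

The saddle point located for this step is the endo one, with the diene s-cis, and its reacting atoms form a ring of six atoms. The structures of the saddle point and of the minima on both sides were optimised at B3LYP-D3(BJ)/def2-SVP in the gas phase; every other level discussed below enters as a single point on those same structures.

What this case can show is limited, and the limits deserve to be said. It concerns one saddle point and four levels. Two questions are open. How high is the barrier at each of the levels? By how much does each differ from the value obtained at the level of the geometries?

A convention is needed beforehand: barriers are counted from the separated molecules; unless something else is named they are given in electronic energy, in the gas phase, at B3LYP-D3(BJ)/def2-SVP. The level of the geometries itself gives a barrier in electronic energy above the separated molecules at B3LYP-D3(BJ)/def2-SVP in the gas phase that comes to 15.9 kcal/mol. The second level in the series yields a barrier in electronic energy above the separated molecules at M06-2X/6-31G(d)//B3LYP-D3(BJ)/def2-SVP in the gas phase that comes to 17.7 kcal/mol. With the basis set exchanged, the result is a barrier in electronic energy above the separated molecules at M06-2X/def2-TZVP//B3LYP-D3(BJ)/def2-SVP in the gas phase that comes to 21.8 kcal/mol. The fourth level returns a barrier in electronic energy above the separated molecules at ωB97X-D/def2-TZVP//B3LYP-D3(BJ)/def2-SVP in the gas phase that comes to 24.6 kcal/mol.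

The reaction energies form a separate matter. At the level of the geometries the step has a reaction energy in electronic energy between the separate, relaxed molecules of the two sides at B3LYP-D3(BJ)/def2-SVP in the gas phase that comes to -36.8 kcal/mol. Next in the series comes a reaction energy in electronic energy between the separate, relaxed molecules of the two sides at M06-2X/6-31G(d)//B3LYP-D3(BJ)/def2-SVP in the gas phase that comes to -42.7 kcal/mol. The third entry is a reaction energy in electronic energy between the separate, relaxed molecules of the two sides at M06-2X/def2-TZVP//B3LYP-D3(BJ)/def2-SVP in the gas phase that comes to -36.1 kcal/mol. The fourth is a reaction energy in electronic energy between the separate, relaxed molecules of the two sides at ωB97X-D/def2-TZVP//B3LYP-D3(BJ)/def2-SVP in the gas phase that comes to -36.1 kcal/mol.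

There remain the differences in the barrier against the level of the geometries, taken in the same order. In electronic energy in the gas phase, the change from B3LYP-D3(BJ)/def2-SVP to M06-2X/6-31G(d)//B3LYP-D3(BJ)/def2-SVP raises the barrier, counted from the separated molecules, by 1.8 kcal/mol. In electronic energy in the gas phase, the change from B3LYP-D3(BJ)/def2-SVP to M06-2X/def2-TZVP//B3LYP-D3(BJ)/def2-SVP raises the barrier, counted from the separated molecules, by 5.9 kcal/mol. In electronic energy in the gas phase, the change from B3LYP-D3(BJ)/def2-SVP to ωB97X-D/def2-TZVP//B3LYP-D3(BJ)/def2-SVP raises the barrier, counted from the separated molecules, by 8.7 kcal/mol.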